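`COC(=O)[C@]1(NC(C)=O)C[C@@H:2]2[CH:1]=[N:4][C@H:3]1[N:8]=[N:7]2`

C3 carries one hydrogen and is bonded to N4, to N8 and to the quaternary ring carbon that holds both the methyl ester and the acetamido group. So both substituents sit right next to a reacting atom. C2 also carries one hydrogen; it is bonded to C1, to N7 and to a methylene group, and that methylene links it to the same quaternary carbon. C1 bears one hydrogen and is doubly bonded to N4. C2 and C3 are the two bridgeheads, joined by three bridges of two atoms each: C1 and N4, N7 and N8, the methylene and the quaternary carbon.

The step as drawn: `COC(=O)[C@]1(NC(C)=O)C[C@@H:2]2[CH:1]=[N:4][C@H:3]1[N:8]=[N:7]2>>COC(=O)[C@]1(NC(C)=O)C[CH:2]=[CH:1][N:4]=[CH:3]1.[N:7]#[N:8]`.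

Reading across, C2-N7 and N8-C3 break, and the N7 and N8 pair leaves as dinitrogen. The remaining six-membered ring contains N4, and the ester and acetamido groups stay on their carbon. In that ring, C2-C1 rises to a double bond and C3-N4 rises to a double bond, while N4-C1 drops to a single bond. N7-N8 rises to a triple bond.

As drawn, from left to right, this step is a retro-Diels-Alder loss of dinitrogen from the bridged adduct of an azine and an alkene or allene.

Open questions for later me: how high is the saddle point above the reactant, what is the energy difference between the two sides, and what does each number become at another level?

The saddle point and the minima on both sides were optimised at B3LYP-D3(BJ)/def2-SVP; each further level here is a single point on those geometries. The setting, unless another is named: electronic energy, B3LYP-D3(BJ)/def2-SVP, the gas phase, with a barrier measured from the reactant at its lowest located minimum.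

Start at the level of the geometry, where the calculation finds a barrier of 7.3 kcal/mol at B3LYP-D3(BJ)/def2-SVP in the gas phase, in electronic energy, above the reactant at its lowest located minimum. The step as a whole comes with a -29.1 kcal/mol reaction energy at B3LYP-D3(BJ)/def2-SVP in the gas phase, in electronic energy, between the separate, relaxed molecules of the two sides.

Now the single points, one level at a time. The first of them brings a barrier of 10.2 kcal/mol at M06-2X/6-31G(d)//B3LYP-D3(BJ)/def2-SVP in the gas phase, in electronic energy, above the reactant at its lowest located minimum. Going from B3LYP-D3(BJ)/def2-SVP to M06-2X/6-31G(d)//B3LYP-D3(BJ)/def2-SVP, in electronic energy in the gas phase, raises the barrier, counted from the reactant at its lowest located minimum, by 2.9 kcal/mol. For the two sides of the step, this single point has a -28.2 kcal/mol reaction energy at M06-2X/6-31G(d)//B3LYP-D3(BJ)/def2-SVP in the gas phase, in electronic energy, between the separate, relaxed molecules of the two sides.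

The second single point comes to a barrier of 10.0 kcal/mol at PBE0-D3(BJ)/def2-TZVP//B3LYP-D3(BJ)/def2-SVP in the gas phase, in electronic energy, above the reactant at its lowest located minimum. Going from B3LYP-D3(BJ)/def2-SVP to PBE0-D3(BJ)/def2-TZVP//B3LYP-D3(BJ)/def2-SVP, in electronic energy in the gas phase, raises the barrier, counted from the reactant at its lowest located minimum, by 2.7 kcal/mol. On the two sides of the step, the calculation now has a -25.2 kcal/mol reaction energy at PBE0-D3(BJ)/def2-TZVP//B3LYP-D3(BJ)/def2-SVP in the gas phase, in electronic energy, between the separate, relaxed molecules of the two sides.

The third single point yields a barrier of 10.9 kcal/mol at ωB97M-V/def2-TZVP//B3LYP-D3(BJ)/def2-SVP in the gas phase, in electronic energy, above the reactant at its lowest located minimum. Going from B3LYP-D3(BJ)/def2-SVP to ωB97M-V/def2-TZVP//B3LYP-D3(BJ)/def2-SVP, in electronic energy in the gas phase, raises the barrier, counted from the reactant at its lowest located minimum, by 3.6 kcal/mol. The step as a whole then comes with a -32.3 kcal/mol reaction energy at ωB97M-V/def2-TZVP//B3LYP-D3(BJ)/def2-SVP in the gas phase, in electronic energy, between the separate, relaxed molecules of the two sides.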